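The forecaster's first thought on seeing the structures: this should be an addition of one molecule across the double bond of the other, done in a single cyclic move. Let me set the pieces out for myself. The whole change is `C[C:1](N)=[CH2:6].N[NH:2][OH:3]>>C[C:1](N)([CH3:6])[N@@H+:2](N)[O-:3]`. To fix the names, partner A is `N[NH:2][OH:3]`, which bears N2, O3 and H3, and partner B is `[CH2:6]=[C:1](C)N`, which bears C1 and C6. I read the drawing. C1-N2 forms. C6-H3 forms. O3-H3 breaks. C1-C6 drops from a double to a single bond. In the product N2 carries a formal positive charge and O3 a formal negative one. That is all the drawing tells me.

Now the forecaster's line of thought. The forecaster reasoned that the amino group on C1 pushes electron density toward C6, so that C6 should be the carbon that takes up the proton. It reasoned that C1 would turn electrophilic only once C6 is being protonated. N2 was thought to be a reluctant nucleophile toward such a carbon. The forecaster concluded that H3 should sit roughly midway between O3 and C6 at the saddle point, with O3-H3 clearly stretched. It expected C1-N2 to be still long there and only partly made. The forecaster argued that breaking the bond of a weakly acidic hydroxyl group should be costly, and that the developing cationic character at C1 and the push from N2 would pay back only part. From that it guessed a barrier typical of gas-phase additions that must break such a bond. The forecaster judged that the saddle point should lie midway between complex and product, since the hydrogen would be in mid-transfer while the carbon-nitrogen bond would be incomplete.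

I move on to the computed saddle point. Geometry comes before energy. I start with the heavy-atom contact, and the optimised structure has C1-N2 at 2.27 Å at the transition state. On that distance, the forecast of 2.10 Å for C1-N2 was 0.17 Å too short. For scale I note C1-N2 at 1.60 Å at the product end of the path.

Next the hydrogen. It starts with O3-H3 at 0.98 Å at the reactant end of the path. At the top of the path I find O3-H3 at 1.32 Å at the transition state and C6-H3 at 1.30 Å. The forecast of 1.35 Å for O3-H3 was 0.03 Å too long, which counts as a hit.

What moves at the saddle point? The structure has a single imaginary frequency of 874i cm-1. Within that mode, of the stretching of the three forming and breaking bonds in the imaginary mode, O3-H3 makes up 55%, and of the stretching of the three forming and breaking bonds in the imaginary mode, C6-H3 makes up 44%. I commit to that and go on.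

How far have the bonds come? One convention is needed: charges are IAO charges and bond orders are Wiberg bond orders in the IAO basis. With it, O3-H3 stands at 55% of its change in bond order at the transition state, and C6-H3 stands at 54% of its change in bond order. For the remaining bond, C1-N2 stands at 32% of its change in bond order. Over all of them, the three forming and breaking bonds have made 47% of their change in bond order on average. I also note a synchronicity of 0.84 at the transition state. Where the saddle point lies along the path: the blind forecast that the transition state would be central holds: the saddle point is central.

Now the energies. A convention again: what follows is electronic energy at B3LYP-D3(BJ)/def2-SVP in the gas phase wherever nothing else is named, with each barrier counted from the complex of the two partners. I take the two ends before the top, and the calculation gives a reaction energy of -0.7 kcal/mol in electronic energy between the minima at the two ends of the path at B3LYP-D3(BJ)/def2-SVP in the gas phase. Then the height. Single points on the same geometries yield a 27.3 kcal/mol barrier in electronic energy above the complex of the two partners at M06-2X/def2-TZVP//B3LYP-D3(BJ)/def2-SVP in the gas phase. A second functional returns a 26.5 kcal/mol barrier in electronic energy above the complex of the two partners at ωB97M-V/def2-TZVP//B3LYP-D3(BJ)/def2-SVP in the gas phase. At the level of the geometry itself the climb comes out as a 19.8 kcal/mol barrier in electronic energy above the complex of the two partners at B3LYP-D3(BJ)/def2-SVP in the gas phase. As for the height, the blind forecast of 28.0 kcal/mol for the barrier in electronic energy above the complex of the two partners at B3LYP-D3(BJ)/def2-SVP in the gas phase was 8.2 kcal/mol too high.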